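Which groups sit on and next to the reacting atoms in `C[C@@H:8]1[CH:7]=[C:6](c2cccc(F)c2)[CH2:2][S:4]1(=O)=O>>C/[CH:8]=[CH:7]/[C:6](c1cccc(F)c1)=[CH2:2].O=[S:4]=O`? S4 carries two doubly bonded oxygens and is tied to both C2 and C8. C8 is a stereocentre that bears a methyl group and one hydrogen, while C2 is a methylene carbon with two hydrogens. Next to C2 stands C6, which bears a meta-fluorophenyl group, and next to C8 stands C7, which bears one hydrogen.

The step drawn here, read from left to right, is a cheletropic loss of sulfur dioxide from a 3-sulfolene to a diene.

What is each molecule? The reactant `C[C@@H]1C=C(c2cccc(F)c2)CS1(=O)=O` is a single five-membered ring with sulfur as its one heteroatom and one carbon-carbon double bond in the ring. The product side holds two separate molecules: the open-chain diene `C=C(/C=C/C)c1cccc(F)c1` and sulfur dioxide `O=S=O`.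

Which bonds are gone? C8-S4 breaks and C2-S4 breaks. S4 keeps both of its oxygens and stands apart from the carbon chain as sulfur dioxide.

Which bonds are new? No pair of atoms that is unbonded in the reactant becomes bonded. C8-C7 rises to a double bond. C6-C2 rises to a double bond. C7-C6 drops to a single bond.

What becomes of the ends of the chain? C2 is the terminal methylene carbon of the diene. C8, a stereocentre in the reactant, is an alkene carbon in the diene, and the double bond C8-C7 is drawn with its methyl group trans to C6.

Both reaction energies are taken between the separate, relaxed molecules of the two sides, the reactant side's energy being taken off the product side's; the class is one in which one molecule becomes two; a single level serves throughout, B3LYP-D3(BJ)/def2-SVP in the gas phase, for geometries and harmonic frequencies too; 298.15 K, every species an ideal gas at 1 atm.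

In electronic energy the reaction energy is 10.1 kcal/mol, in free energy -6.4 kcal/mol: this step's correction comes to -16.5 kcal/mol.

-13.9 kcal/mol is the entropy term by itself: splitting one molecule into two trades vibration for translation and rotation; beside the entropy term stands -2.6 kcal/mol of zero-point energy and thermal enthalpy.

Over all 8,144 computed steps in which one molecule becomes two, whatever their class, none larger than 24 non-hydrogen atoms, the corrections have their median at -15.1 kcal/mol; -17.1 kcal/mol to -13.3 kcal/mol holds four in five; for a similar step of a class not counted here: take 15.1 kcal/mol off its electronic reaction energy; margin 2.0 kcal/mol. That margin comes from the steps counted, most of which lose a small molecule, and does not hold for every class: many steps that split a molecule take off about 18 kcal/mol.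

Narrowed to this class (493 counted steps) the median correction is -16.5 kcal/mol and four in five fall between -17.4 kcal/mol and -15.9 kcal/mol; this step's own correction lies inside that range.

The reaction energy in free energy of a further step of this class is estimated by its electronic reaction energy less 16.5 kcal/mol, the margin being 0.9 kcal/mol, as far as that range reaches from the median; it is the correction's spread that the margin measures: how accurate the reaction energy is at this level is another matter.

This step by the coarser rule: -5.0 kcal/mol, against -6.4 kcal/mol from the calculation, a gap of 1.4 kcal/mol, inside that rule's margin of 2.0 kcal/mol.

The class's rule on this step: 10.1 kcal/mol less 16.5 kcal/mol gives -6.4 kcal/mol, which is the computed value to the tenth; of the two the class's rule lands nearer. On the same geometries the more reliable ωB97M-V/def2-TZVP gives this step an electronic reaction energy of +18.0 kcal/mol.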